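`Br[C:7]#[N+:6][O-:2].CC(=O)C1=CC(=O)[CH:3]=[CH:4]C1=O`

Which bonds have to be made and which broken between C7, O2, C3 and C4 in `Br[C:7]#[N+:6][O-:2].CC(=O)C1=CC(=O)[CH:3]=[CH:4]C1=O>>CC(=O)C1=CC(=O)[C@@H:3]2[C:7](Br)=[N:6][O:2][C@@H:4]2C1=O`?

The step drawn here, read from left to right, is a 1,3-dipolar cycloaddition of a nitrile oxide to an alkene.

Two bonds form, C7-C3 and O2-C4, and no bond breaks outright. C7-N6 is a triple bond in the reactant and a double bond in the product. C3-C4 drops to a single bond. O2-N6 is drawn single on both sides.

What are the two molecules? The nitrile oxide `[O-:2][N+:6]#[C:7]Br` is a short linear chain of drawn bonds: bromine on C7, then N6 with a formal positive charge, then O2 with a formal negative charge. Its two ends, C7 and O2, are the atoms that take up the new bonds.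

The alkene partner `CC(=O)C1=CC(=O)[CH:3]=[CH:4]C1=O` is a benzoquinone with an acetyl group. Its six-membered ring holds two ring carbonyl groups and two carbon-carbon double bonds. C3 and C4 are the two ends of the double bond that reacts, and each bears one hydrogen.

What sits next to those two atoms? C3 and C4 each have a ring carbonyl carbon as a neighbour. The carbonyl beside C4 is joined to the ring carbon that bears the acetyl group. That carbon keeps its own ring double bond, and the acetyl group takes no part in the bond changes.

What is new in the product? A five-membered ring of C3, C7, N6, O2 and C4 now shares C3-C4 with the six-membered ring. C7 bears the bromine, the formal charges on N6 and O2 are gone, and C3 and C4 are now saturated ring carbons.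

The geometries come from B3LYP-D3(BJ)/def2-SVP; the barriers, electronic energies in the gas phase, count from the complex of the two partners. The two molecules first bind to a complex that lies 9.6 kcal/mol below them at B3LYP-D3(BJ)/def2-SVP; from the separated molecules the saddle point stands at 1.6 kcal/mol: the barriers here count from the complex, where the climb starts. Keep basis-set superposition in mind: with a double-zeta basis, partners that sit close use each other's basis functions, so the complex and the saddle point both come out a few kcal/mol too low relative to the separated molecules.

The barrier of this step: 11.2 kcal/mol at B3LYP-D3(BJ)/def2-SVP; 13.8 kcal/mol at ωB97M-V/def2-TZVP; the move, +2.6 kcal/mol. Among the 1,474 steps of its class computed alike the median move is +2.7 kcal/mol; between +1.7 kcal/mol and +3.5 kcal/mol lie eight of ten: this step lies inside that span. For a next step of this class computed alike: add the class's median to the barrier at B3LYP-D3(BJ)/def2-SVP and allow for 1.0 kcal/mol: in eight of ten or more of these steps the sum lay that near the barrier at ωB97M-V/def2-TZVP. For this step the sum is 13.9 kcal/mol and the barrier at ωB97M-V/def2-TZVP 13.8 kcal/mol: 0.1 kcal/mol apart, within the allowance; without the median added the miss is 2.6 kcal/mol; this step is itself among the 1,474 steps counted.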